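`C/[N+:5]([O-:8])=[CH:7]/c1ccc(Cl)cc1.C/[CH:1]=[CH:6]/[N+](=O)[O-]`

Five atoms carry everything that changes here: C7, N5 and O8 of `C/[N+:5]([O-:8])=[CH:7]/c1ccc(Cl)cc1`, and C1 and C6 of `C/[CH:1]=[CH:6]/[N+](=O)[O-]`. At the saddle point these reacting atoms form a ring of five, and the approach is the exo one. What can be read from the drawn structures alone? In the three-atom partner, C7 is doubly bonded to N5, N5 bears a formal positive charge and a methyl group, and O8 bears the formal negative charge. In the alkene, C1 holds a methyl group and C6 holds the nitro group. The product `C[N:5]1[O:8][C@H:6]([N+](=O)[O-])[C@@H:1](C)[C@@H:7]1c1ccc(Cl)cc1` shows the outcome. C7-C1 forms. O8-C6 forms. C7-N5 drops to a single bond, and C1-C6 drops to a single bond. The chlorophenyl group stays on C7, and the nitro group ends up on the carbon next to the ring oxygen.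

So much for connectivity. A sceptic now asks how high the saddle point lies, and at once has to ask a prior question: a height by which method, and above what? One convention must be fixed: what follows is electronic energy at B3LYP-D3(BJ)/def2-SVP in the gas phase wherever nothing else is named, with each barrier counted from the separated molecules. The geometries of the saddle point and of the minima on both sides were optimised there, and for the climb the calculation gives an 11.0 kcal/mol barrier in electronic energy above the separated molecules at B3LYP-D3(BJ)/def2-SVP in the gas phase. Where does the product land? The calculation gives a reaction energy of -27.2 kcal/mol in electronic energy between the separate, relaxed molecules of the two sides at B3LYP-D3(BJ)/def2-SVP in the gas phase.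

How far does each number move when another functional is evaluated on those same geometries? Take the functionals one by one. For the first, the calculation gives a 12.3 kcal/mol barrier in electronic energy above the separated molecules at M06-2X/def2-SVP//B3LYP-D3(BJ)/def2-SVP in the gas phase. Set against the starting value, going from B3LYP-D3(BJ)/def2-SVP to M06-2X/def2-SVP//B3LYP-D3(BJ)/def2-SVP, in electronic energy in the gas phase, raises the barrier, counted from the separated molecules, by 1.3 kcal/mol. Its answer for the product side is a reaction energy of -36.6 kcal/mol in electronic energy between the separate, relaxed molecules of the two sides at M06-2X/def2-SVP//B3LYP-D3(BJ)/def2-SVP in the gas phase.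

What does the next functional say? The calculation gives a 9.4 kcal/mol barrier in electronic energy above the separated molecules at PBE0-D3(BJ)/def2-SVP//B3LYP-D3(BJ)/def2-SVP in the gas phase. In terms of the shift, going from B3LYP-D3(BJ)/def2-SVP to PBE0-D3(BJ)/def2-SVP//B3LYP-D3(BJ)/def2-SVP, in electronic energy in the gas phase, lowers the barrier, counted from the separated molecules, by 1.6 kcal/mol. For the product side it gives a reaction energy of -34.5 kcal/mol in electronic energy between the separate, relaxed molecules of the two sides at PBE0-D3(BJ)/def2-SVP//B3LYP-D3(BJ)/def2-SVP in the gas phase.

One functional remains. Here the calculation gives a 9.4 kcal/mol barrier in electronic energy above the separated molecules at ωB97M-V/def2-SVP//B3LYP-D3(BJ)/def2-SVP in the gas phase. As a shift, going from B3LYP-D3(BJ)/def2-SVP to ωB97M-V/def2-SVP//B3LYP-D3(BJ)/def2-SVP, in electronic energy in the gas phase, lowers the barrier, counted from the separated molecules, by 1.6 kcal/mol. And the product side? There the calculation gives a reaction energy of -40.3 kcal/mol in electronic energy between the separate, relaxed molecules of the two sides at ωB97M-V/def2-SVP//B3LYP-D3(BJ)/def2-SVP in the gas phase.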